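What happens, bond by bond, in the step `COC(=O)[C:4](C#N)=[N+:9]=[N-:2].COC[CH:6]=[S:7]>>COC[C@@H:6]1[N:2]=[N:9][C@:4](C#N)(C(=O)OC)[S:7]1`, and how high is its barrier?

C4 carries an ester group and a cyano group and is double-bonded to N9, the central nitrogen with the formal positive charge. N9 is linked in turn to N2, the terminal nitrogen with the formal negative charge, which bears no substituent. On the other molecule, C6 bears one hydrogen and a methoxymethyl group and is double-bonded to S7. As drawn, from left to right, this step is a 1,3-dipolar cycloaddition of a diazo compound to a thiocarbonyl group. Partner A is `COC(=O)[C:4](C#N)=[N+:9]=[N-:2]`, which bears N2, C4 and N9, and partner B is `COC[CH:6]=[S:7]`, which bears C6 and S7.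

Two bonds form: C4-S7 and N2-C6. The ring of the product runs C4, N9, N2, C6, S7 and back to C4. C4-N9 drops to a single bond, and S7-C6 drops to a single bond. N9-N2 is drawn double on both sides.

How long are the new bonds at the saddle point, and how far has each come? The optimised transition state has C4-S7 at 2.46 Å and N2-C6 at 2.08 Å at the transition state. Against these stand a C4-S7 distance of 1.85 Å at the product end of the path and an N2-C6 distance of 1.45 Å. For the progress of each bond, the charges are IAO charges and the bond orders are of Wiberg's kind, in the IAO basis, at B3LYP-D3(BJ)/def2-SVP. C4-S7 has made 34% of its change in bond order at the transition state, and N2-C6 has made 39% of its change in bond order. The transition state also carries a C4-N9 bond order of 1.21, an S7-C6 bond order of 1.49 and an N9-N2 bond order of 2.27.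

Where does this point lie between reactants and product? The two forming bonds have made 36% of their change in bond order on average, and this is an early transition state. As for its course, the path runs in one stage.

Which partner gives electrons? Partner A has given up 0.05 e of charge at the transition state, and partner B has taken up 0.05 e of charge at the transition state. On the orbital side, the gap from the HOMO of partner B to the LUMO of partner A at B3LYP-D3(BJ)/def2-SVP, 3.2 eV, is smaller than the gap from the HOMO of partner A to the LUMO of partner B at B3LYP-D3(BJ)/def2-SVP, 5.1 eV.

What does it cost to bend each partner into shape? Energies enter here, and unless the sentence names something else, read every energy as free energy (harmonic, 1 atm) at ωB97M-V/def2-TZVP on geometries from B3LYP-D3(BJ)/def2-SVP in the gas phase and every barrier as measured from the separated molecules. The electronic distortion energy of partner A at B3LYP-D3(BJ)/def2-SVP in the gas phase, 19.8 kcal/mol, is larger than that of partner B, 7.8 kcal/mol. Between the two bent partners, the calculation finds an electronic interaction energy of -21.1 kcal/mol between the two distorted partners at the transition state at B3LYP-D3(BJ)/def2-SVP in the gas phase.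

How high is the barrier? The step has a 26.4 kcal/mol barrier at ωB97M-V/def2-TZVP//B3LYP-D3(BJ)/def2-SVP in the gas phase, in free energy (harmonic, 1 atm), above the separated molecules.

Where does the step end? Its balance is a -8.3 kcal/mol reaction energy at ωB97M-V/def2-TZVP//B3LYP-D3(BJ)/def2-SVP in the gas phase, in free energy (harmonic, 1 atm), between the separate, relaxed molecules of the two sides.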